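`C[N+:4](C)([CH2:1][C:5](N1CCCC1)=[CH2:2])[O-:6]`

Two methyl groups and an oxygen sit on the nitrogen N4, and a pyrrolidine nitrogen sits on C5, the carbon next to both C1 and C2: `C[N+:4](C)([CH2:1][C:5](N1CCCC1)=[CH2:2])[O-:6]>>C[N:4](C)[O:6][CH2:2][C:5](N1CCCC1)=[CH2:1]`.

The step drawn here, read from left to right, is a [2,3]-Meisenheimer rearrangement of an allylic amine oxide.

What does the reactant hold? N4 bears a formal positive charge and O6 a formal negative one. C1 is a methylene carbon between N4 and C5, and C2 is a terminal methylene carbon, double-bonded to C5. Neither C1 nor C2 carries a group beyond its two hydrogens. The pyrrolidine is a five-membered ring, joined to C5 through its nitrogen. O6, N4, C1, C5 and C2 make five atoms in a row, so O6 and C2 stand at the two ends of that row.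

Which bonds change? C1-N4 breaks and C2-O6 forms. C5-C1 rises to a double bond, and C2-C5 drops to a single bond.

What does the product hold? Its N4 and O6 carry no formal charge. O6 stands between N4 and C2, and C1 is now the terminal methylene carbon on C5.

Each barrier stands above the reactant at its lowest located minimum; all barriers rest on electronic energies from B3LYP-D3(BJ)/def2-SVP; the structures are the gas-phase ones throughout, and a solvent model is laid on them in single-point calculations.

For this step a barrier of 16.4 kcal/mol in the gas phase stands beside one of 21.2 kcal/mol in a conductor-like polarizable continuum model of acetonitrile; that makes a shift of +4.8 kcal/mol.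

In the class as counted, 91 steps, the barrier shifts by a median of +4.3 kcal/mol, in eight of ten steps by +2.1 kcal/mol to +5.6 kcal/mol; this step, itself counted, lies within that span.

Where a further step of this class comes in, to get the barrier in the conductor-like model of acetonitrile, add 4.3 kcal/mol to the one in the gas phase; the margin that goes with the estimate is 2.2 kcal/mol (so far does the span reach from its median); the margin takes up the spread of the shift: how near a continuum model comes to a real solvent is another matter; the margin of this class is larger than half of its median shift (2.2 kcal/mol against 4.3 kcal/mol): in eight of ten counted steps the barrier shifts the same way, by +2.1 kcal/mol at one end and +5.6 kcal/mol at the other, so the class gives the direction and not the size.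

For the step at hand, 16.4 kcal/mol plus 4.3 kcal/mol gives 20.7 kcal/mol, while the conductor-like model of acetonitrile gives 21.2 kcal/mol, so that 0.5 kcal/mol lies between the two, inside the margin; had nothing been added, 4.8 kcal/mol would lie between the two. On the same geometries the more reliable ωB97M-V/def2-TZVP gives this step a gas-phase barrier of 27.7 kcal/mol.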